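The forecaster thought at once of the charge separation in the starting sulfur-nitrogen unit. The drawing behind that thought is this: `C[S@:3]([CH2:6][C:7](Cl)=[CH2:5])=[N:9]C(=O)C(F)F>>C[S:3][N:9](C(=O)C(F)F)[CH2:5][C:7](Cl)=[CH2:6]`. As drawn, from left to right, this step is a [2,3] rearrangement of an allyl sulfilimine to an N-allyl sulfenamide.

On the left, S3 carries a methyl group, a chain that starts at C6, and a double bond to N9. N9 bears the difluoroacetyl group, and the chlorine stands on C7. On the right, S3 still holds its methyl group and has a single bond to N9. N9 is now bonded to S3, to C5 and to the carbonyl carbon, and this nitrogen is an amide nitrogen. C6-S3 breaks and C5-N9 forms. C7-C6 rises to a double bond and C5-C7 drops to a single bond.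

The forecaster reasoned that relief of the charge separation would be a strong driving force. It argued that the difluoroacetyl group would make N9 a weaker nucleophile toward C5 and would raise the barrier. It thought the chlorine on C7 should have a small net effect. The forecaster judged the barrier from these points and committed to a single figure. The forecaster reasoned that the breaking C6-S3 bond would be long since it involves sulfur, and that the forming C5-N9 bond would be shorter. It assumed that the two bond changes would run fairly evenly. The forecaster reasoned that an exothermic step with both bonds partly changed should have a central transition state, roughly midway along the path.

Now for the energies. Energies are given in electronic energy at ωB97M-V/def2-TZVP//B3LYP-D3(BJ)/def2-SVP in the gas phase and a barrier is counted from the reactant at its lowest located minimum, unless something else is named. Between the two drawn ends the calculation finds a reaction energy that comes to -16.5 kcal/mol in electronic energy between the reactant and the product, each at its lowest located minimum at ωB97M-V/def2-TZVP//B3LYP-D3(BJ)/def2-SVP in the gas phase.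

Next comes the surrounding medium, which any chemist planning a run cares about. At B3LYP-D3(BJ)/def2-SVP, in electronic energy, the SMD (solvation model based on density) continuum model of acetonitrile in place of the gas phase raises the barrier, counted from the reactant at its lowest located minimum, by 2.4 kcal/mol. At B3LYP-D3(BJ)/def2-SVP, in electronic energy, the SMD (solvation model based on density) continuum model of toluene in place of the gas phase moves the barrier, counted from the reactant at its lowest located minimum, by 0.7 kcal/mol: the two values count as about the same.

Now the height of the climb across the methods. Keeping the structures of the saddle point and of the minima on both sides as B3LYP-D3(BJ)/def2-SVP gave them, the barrier in electronic energy above the reactant at its lowest located minimum in the gas phase is 13.4 kcal/mol at B3LYP-D3(BJ)/def2-SVP, 17.5 kcal/mol at B3LYP-D3(BJ)/def2-TZVP, 19.4 kcal/mol at M06-2X/6-31G(d), 16.3 kcal/mol at PBE0-D3(BJ)/def2-SVP and 23.8 kcal/mol at ωB97M-V/def2-TZVP. The blind forecast of 20.0 kcal/mol for the barrier in electronic energy above the reactant at its lowest located minimum at ωB97M-V/def2-TZVP//B3LYP-D3(BJ)/def2-SVP in the gas phase proved 3.8 kcal/mol too low.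

On to the geometry, starting with the bond to sulfur. This bond begins with a C6-S3 distance of 1.84 Å at the reactant end of the path and stands at a C6-S3 distance of 2.34 Å at the transition state. The forecast of 2.40 Å for C6-S3 proved 0.06 Å too long, which counts as a hit.

The nitrogen side comes next. The optimised structure has a C5-N9 distance of 1.46 Å at the product end of the path and, on the way there, a C5-N9 distance of 2.28 Å at the transition state. The forecast of 2.15 Å for C5-N9 proved 0.13 Å too short, which counts as a hit.

Now the bonding itself. The bond orders are of Wiberg's kind, in the IAO basis and the charges are IAO charges, at B3LYP-D3(BJ)/def2-SVP. The transition state shows a bond order of 0.26 for C5-N9 at the transition state and a bond order of 0.46 for C6-S3. Within the carbon chain, the same structure shows a bond order of 1.37 for C7-C6 and a bond order of 1.53 for C5-C7.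

The charges on the two atoms of the old double bond go beside each other. Sulfur has 0.87 e on S3 at the reactant end of the path and 0.60 e on S3 at the transition state. Nitrogen has -0.67 e on N9 at the reactant end of the path and -0.54 e on N9 at the transition state.

That leaves the position of the transition state along the path. C5-N9 has made 26% of its change in bond order, and C6-S3 has made 50% of its change in bond order. C6-S3 is further along than C5-N9 at the transition state. By this measure, the two bond changes run less evenly than the forecaster assumed. The two forming and breaking bonds have made 38% of their change in bond order on average at the transition state. The blind forecast that the transition state would be central does not hold: the transition state is early.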